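Look at what sits on and next to the reacting atoms in this drawing: `C[Si](C)(C)[C:1]1=[CH:4][C@H:7]2[C:11](=O)[O:6][C@@H:8]1[CH:9]=[CH:2]2>>C[Si](C)(C)[c:1]1[cH:4][cH:7][cH:2][cH:9][cH:8]1.O=[C:11]=[O:6]`. As drawn, from left to right, this step is a retro-Diels-Alder loss of carbon dioxide from the bicyclic adduct of a 2-pyrone and an alkyne. Which atoms do you watch? Start with the two bridgeheads of the reactant, C7 and C8. C7 carries a hydrogen and the carbonyl carbon C11; C8 carries a hydrogen and the ring oxygen O6. C11 and O6 are joined to each other, and this two-atom lactone bridge spans the six-membered carbocycle C1, C4, C7, C2, C9, C8. Next to C8 stands C1, which holds the trimethylsilyl group; C1 is double-bonded to C4, and C2 is double-bonded to C9. What has to break? Two bonds: C7-C11 and C8-O6. That releases the bridge as carbon dioxide, in which O6-C11 rises to a double bond. What is new in the other product, `C[Si](C)(C)[c:1]1[cH:4][cH:7][cH:2][cH:9][cH:8]1`? The carbocycle is now a benzene ring: C7-C4, C7-C2, C1-C8 and C8-C9 gain double-bond character, C4-C1 and C2-C9 lose double-bond character, and C7 and C8 each bear hydrogen alone. One level throughout, B3LYP-D3(BJ)/def2-SVP, gas phase, geometries and harmonic frequencies included; in this class one molecule passes through the saddle point; each barrier is taken from the reactant at its lowest located minimum. No vibration is ever at rest; what all of them keep at absolute zero is the zero-point energy, and its change enters the barrier. A correction of -1.8 kcal/mol leads from this step's barrier of 14.6 kcal/mol in electronic energy to 12.8 kcal/mol with zero-point energy. 356 of this class's steps give a median correction of -1.7 kcal/mol; their middle four fifths span -1.9 kcal/mol to -1.5 kcal/mol; the step told here lies inside that range. For a further step of the class: its electronic barrier less 1.7 kcal/mol, margin 0.2 kcal/mol: enough in at least four of five counted steps. For this step the median correction gives 12.9 kcal/mol, the computed barrier 12.8 kcal/mol: a gap of 0.1 kcal/mol, inside the margin.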